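Let us look at what sits on the reacting atoms in `COC(=O)C[N+:3](=[CH2:8])[O-:2].CO/[CH:6]=[CH:9]/C>>COC(=O)C[N:3]1[CH2:8][C@@H:6](OC)[C@H:9](C)[O:2]1`. On the left, N3 carries the positive formal charge and O2 the negative one. N3 also holds C8, a bare methylene end, and a second methylene that leads on to the methyl ester group. On the alkene, C6 bears the methoxy group and C9 bears the methyl group, and each of these two carbons keeps one hydrogen. The new bonds are C8-C6 and O2-C9. C8-N3 drops to a single bond, and so does C6-C9. In the drawn product, N3, C8, C6, C9 and O2 make up a ring of five atoms.

As drawn, from left to right, this step is a 1,3-dipolar cycloaddition of a nitrone to an alkene.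

The calculation locates an endo transition state, with the methyl group as the reference. How high does that saddle point stand above the two separated molecules? And which number do we mean when we say "the barrier"? We take one kind of energy at a time and write each number on the board.

Here the level is ωB97M-V/def2-TZVP//B3LYP-D3(BJ)/def2-SVP in the gas phase, energies are told in electronic energy and a barrier is measured from the separated molecules, save where something else is named.

Our starting point is a barrier of 18.3 kcal/mol above the separated molecules, in electronic energy at ωB97M-V/def2-TZVP//B3LYP-D3(BJ)/def2-SVP in the gas phase. Zero-point energy is next on the board, with a barrier of 19.7 kcal/mol above the separated molecules, in electronic energy with zero-point energy at ωB97M-V/def2-TZVP//B3LYP-D3(BJ)/def2-SVP in the gas phase. For the enthalpy we write down a barrier of 19.0 kcal/mol above the separated molecules, in enthalpy at ωB97M-V/def2-TZVP//B3LYP-D3(BJ)/def2-SVP in the gas phase.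

The next quantity is the one that enters a rate expression: the difference between the saddle point and the starting molecules at a given temperature and standard state, with all thermal terms included. Free energy brings us to a barrier of 33.2 kcal/mol above the separated molecules, in free energy (harmonic, 1 atm) at ωB97M-V/def2-TZVP//B3LYP-D3(BJ)/def2-SVP in the gas phase. The low modes have a treatment of their own, and that entry is a barrier of 33.8 kcal/mol above the separated molecules, in free energy (low modes after Grimme, 1 atm) at ωB97M-V/def2-TZVP//B3LYP-D3(BJ)/def2-SVP in the gas phase. Now we turn to the standard state, and the harmonic modes give a barrier of 31.3 kcal/mol above the separated molecules, in free energy (harmonic, 1 M) at ωB97M-V/def2-TZVP//B3LYP-D3(BJ)/def2-SVP in the gas phase. With the Grimme treatment and that same standard state we have a barrier of 31.9 kcal/mol above the separated molecules, in free energy (low modes after Grimme, 1 M) at ωB97M-V/def2-TZVP//B3LYP-D3(BJ)/def2-SVP in the gas phase.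

Where does the step lead, once the ring has closed? The step has a reaction energy that comes to -27.4 kcal/mol between the minima at the two ends of the path, in electronic energy at ωB97M-V/def2-TZVP//B3LYP-D3(BJ)/def2-SVP in the gas phase. It also has a reaction energy that comes to -20.7 kcal/mol between the minima at the two ends of the path, in electronic energy at B3LYP-D3(BJ)/def2-SVP in the gas phase.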